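Let us start at the whiteboard with what sits on the reacting atoms of `CC(=O)N/[CH:1]=[CH:8]/[CH:6]=[CH:4]/COC[CH:9]=[CH2:3]>>CC(=O)N[C@@H:1]1[CH2:3][C@@H:9]2COC[C@@H:4]2[CH:6]=[CH:8]1`. C1 carries an acetamido nitrogen and stands at one end of a chain of four carbons: C1, C8, C6 and C4. C4 carries a methylene, an oxygen and a second methylene in a row, and that tether ends on C9. C9 is the inner carbon of a vinyl group whose terminal methylene is C3. The product has a six-membered carbon ring fused to a five-membered ring that holds the oxygen.

As drawn, from left to right, this step is an intramolecular Diels-Alder reaction.

C4-C9 forms and C1-C3 forms. C6-C8 rises to a double bond, while C4-C6, C8-C1 and C9-C3 each drop to a single bond.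

What would we expect from these structures alone? The forecaster mistakenly reasoned that the acetamido group would make C1 nucleophilic, whereas such a donor makes the far end of the diene, C4, the nucleophilic one. The forecaster judged the pairing with a plain vinyl group mediocre. The forecaster expected the distortion of both partners to set the barrier. It reasoned that the tether would bring some tension into the forming bicyclic frame. For the overall energy, the forecaster reasoned that two pi bonds becoming two sigma bonds would release a great deal. It expected lost conjugation of the nitrogen lone pair and the tension of the new bicycle to offset part of that gain.

Now we need an energy, and with it a convention: here the level is ωB97M-V/def2-TZVP//B3LYP-D3(BJ)/def2-SVP in the gas phase, energies are told in electronic energy and a barrier is measured from the minimum at the reactant end of the path, save where something else is named. The calculation finds a barrier that comes to 21.2 kcal/mol in electronic energy above the minimum at the reactant end of the path at ωB97M-V/def2-TZVP//B3LYP-D3(BJ)/def2-SVP in the gas phase.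

The blind forecast of 26.0 kcal/mol for the barrier in electronic energy above the minimum at the reactant end of the path at ωB97M-V/def2-TZVP//B3LYP-D3(BJ)/def2-SVP in the gas phase lies 4.8 kcal/mol over the calculated value.

We keep this one saddle point and change the kind of energy. With zero-point energy in the count, we write a barrier that comes to 22.0 kcal/mol in electronic energy with zero-point energy above the minimum at the reactant end of the path at ωB97M-V/def2-TZVP//B3LYP-D3(BJ)/def2-SVP in the gas phase.

The enthalpy of activation is the enthalpy difference between the saddle point and the reactant minimum, with zero-point and thermal energy added to the electronic energy.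

For that quantity we have a barrier that comes to 20.7 kcal/mol in enthalpy above the minimum at the reactant end of the path at ωB97M-V/def2-TZVP//B3LYP-D3(BJ)/def2-SVP in the gas phase. Free energy brings us to a barrier that comes to 24.4 kcal/mol in free energy (harmonic, 1 atm) above the minimum at the reactant end of the path at ωB97M-V/def2-TZVP//B3LYP-D3(BJ)/def2-SVP in the gas phase. Treating the low modes differently, we arrive at a barrier that comes to 23.6 kcal/mol in free energy (low modes after Grimme, 1 atm) above the minimum at the reactant end of the path at ωB97M-V/def2-TZVP//B3LYP-D3(BJ)/def2-SVP in the gas phase. Then we change the standard state and write a barrier that comes to 24.4 kcal/mol in free energy (harmonic, 1 M) above the minimum at the reactant end of the path at ωB97M-V/def2-TZVP//B3LYP-D3(BJ)/def2-SVP in the gas phase. With both changes in place, we have a barrier that comes to 23.6 kcal/mol in free energy (low modes after Grimme, 1 M) above the minimum at the reactant end of the path at ωB97M-V/def2-TZVP//B3LYP-D3(BJ)/def2-SVP in the gas phase.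

Next comes the method. One set of structures, the saddle point and the minima on both sides as optimised at B3LYP-D3(BJ)/def2-SVP, gives a barrier in electronic energy above the minimum at the reactant end of the path in the gas phase of 17.4 kcal/mol at B3LYP-D3(BJ)/def2-SVP, 14.5 kcal/mol at PBE0-D3(BJ)/def2-SVP, 22.6 kcal/mol at ωB97X-D/def2-TZVP and 21.2 kcal/mol at ωB97M-V/def2-TZVP. We take the comparisons one at a time: set against B3LYP-D3(BJ)/def2-SVP, PBE0-D3(BJ)/def2-SVP//B3LYP-D3(BJ)/def2-SVP lowers the barrier, counted from the minimum at the reactant end of the path, by 2.9 kcal/mol; both barriers are in electronic energy in the gas phase. The other one runs like this: set against B3LYP-D3(BJ)/def2-SVP, ωB97X-D/def2-TZVP//B3LYP-D3(BJ)/def2-SVP raises the barrier, counted from the minimum at the reactant end of the path, by 5.2 kcal/mol; both barriers are in electronic energy in the gas phase.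

The continuum media come last. Acetonitrile first: going from the gas phase to a conductor-like polarizable continuum model of acetonitrile at B3LYP-D3(BJ)/def2-SVP, in electronic energy, moves the barrier, counted from the minimum at the reactant end of the path, by 0.1 kcal/mol: the two values count as about the same; and going from the gas phase to the SMD (solvation model based on density) continuum model of acetonitrile at B3LYP-D3(BJ)/def2-SVP, in electronic energy, moves the barrier, counted from the minimum at the reactant end of the path, by 0.1 kcal/mol: the two values count as about the same. Toluene next: going from the gas phase to a conductor-like polarizable continuum model of toluene at B3LYP-D3(BJ)/def2-SVP, in electronic energy, moves the barrier, counted from the minimum at the reactant end of the path, by 0.1 kcal/mol: the two values count as about the same; and going from the gas phase to the SMD (solvation model based on density) continuum model of toluene at B3LYP-D3(BJ)/def2-SVP, in electronic energy, moves the barrier, counted from the minimum at the reactant end of the path, by 0.2 kcal/mol: the two values count as about the same.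

Where does the step lead? We find a reaction energy that comes to -33.9 kcal/mol in electronic energy between the minima at the two ends of the path at B3LYP-D3(BJ)/def2-SVP in the gas phase. We also find a reaction energy that comes to -39.5 kcal/mol in electronic energy between the minima at the two ends of the path at ωB97M-V/def2-TZVP//B3LYP-D3(BJ)/def2-SVP in the gas phase.

The blind forecast of -32.0 kcal/mol for the reaction energy in electronic energy between the minima at the two ends of the path at ωB97M-V/def2-TZVP//B3LYP-D3(BJ)/def2-SVP in the gas phase lies 7.5 kcal/mol over the calculated value.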